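Groups at the reacting atoms, read off `C[CH:8]=[CH2:7].[H]/N=[C:9](/C)[NH2:5]>>[H]/N=[C:9](/C)[CH:8](C)[CH2:7][NH2:5]`: C8 of the propene carries a methyl group and one hydrogen, C7 is the bare methylene end of the same double bond, and C9 of the acetamidine carries a methyl group, the imine nitrogen with its one hydrogen, and N5, an amino nitrogen with two hydrogens. The steps classed with this one are steps that start from two molecules, taken from a public data set and computed anew; they share one pattern of bonds with it: a carbon-carbon bond forms, a carbon-nitrogen bond forms, a carbon-nitrogen bond breaks and a carbon-carbon double bond becomes a single bond. The sorting looks at the changing bonds and at which of them share an atom, at nothing beyond in the molecules; the members hold up to 10 non-hydrogen atoms. Here the carbon-carbon bond that forms is C9-C8, between the amidine carbon and the methyl-bearing alkene carbon. The carbon-nitrogen bond that forms is N5-C7, at the methylene end. The carbon-nitrogen bond that breaks is C9-N5, which cuts the amino nitrogen off the amidine carbon. C8-C7 drops to a single bond. At the saddle point C9, C8, C7 and N5 form a ring of four atoms. New in the product are the bonds C9-C8 and N5-C7: C9 now bears C8 in place of its amino nitrogen, C8 bears C9 as well as its methyl group, and C7 bears N5, which ends the chain as a primary amine. Geometries from B3LYP-D3(BJ)/def2-SVP; on them electronic energies in the gas phase, barriers from the separated molecules. 68.6 kcal/mol at B3LYP/def2-SVP, 61.7 kcal/mol at B3LYP-D3(BJ)/def2-SVP: this step's barrier moves by -6.9 kcal/mol between the two. For that change the class's median is -7.1 kcal/mol over 217 steps computed alike; eight of ten lie between -9.3 kcal/mol and -5.9 kcal/mol; this step lies inside that span. For a next step computed alike expect the barrier at B3LYP-D3(BJ)/def2-SVP within 2.2 kcal/mol of its barrier at B3LYP/def2-SVP plus the class's median: it held in eight of ten or more of these steps. Two distances for this step: 6.9 kcal/mol between its barriers at B3LYP/def2-SVP and at B3LYP-D3(BJ)/def2-SVP as they stand, 0.2 kcal/mol once the median is added (61.5 kcal/mol): the latter is within the allowance. This step belongs to the 217 steps counted.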